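`C[n:5]1[n:8][c:7](-c2ccc(C#N)cc2)[o:1][c:3]1=O`

A methyl group sits on N5, a benzene ring with a cyano group in the para position sits on C7, and a doubly bonded exocyclic oxygen sits on C3 in the reaction `C[n:5]1[n:8][c:7](-c2ccc(C#N)cc2)[o:1][c:3]1=O>>C[N-:5][N+:8]#[C:7]c1ccc(C#N)cc1.O=[C:3]=[O:1]`. The step drawn here, read from left to right, is a loss of carbon dioxide from a 1,3,4-oxadiazol-2(3H)-one to a nitrile imine. The heterocycle of the reactant `C[n:5]1[n:8][c:7](-c2ccc(C#N)cc2)[o:1][c:3]1=O` is a five-membered ring of two nitrogen atoms, two carbon atoms and one oxygen atom. Round that ring, N5 is bonded to N8, N8 to C7, C7 to O1, O1 to C3, and C3 back to N5. With localised bonds, the ring is written with a double bond between C7 and N8 and single bonds everywhere else. N8 bears no substituent, and O1 links the two carbon atoms of the ring. C3 is bonded to three heteroatoms: N5, O1 and its exocyclic oxygen. C7 is bonded to N8, O1 and a carbon atom of the benzene ring. N5 is bonded to the methyl carbon, N8 and C3. Two ring bonds break in this step: C7-O1 and N5-C3. They lie on either side of the C3-O1 bond, so the unit of C3, O1 and the exocyclic oxygen separates as one molecule. N5, N8 and C7 stay connected with their groups as an open chain. In `O=[C:3]=[O:1]`, C3-O1 rises to a double bond, and C3 bears two doubly bonded oxygen atoms. In `C[N-:5][N+:8]#[C:7]c1ccc(C#N)cc1`, C7-N8 rises to a triple bond, C7 bears the benzene ring, N8 carries a formal positive charge, and N5 carries a formal negative charge beside its methyl group. No bond of the methyl group, the benzene ring or the cyano group changes. B3LYP-D3(BJ)/def2-SVP for energies, geometries and harmonic frequencies alike, an ideal gas at 298.15 K and 1 atm; in this class one molecule passes through the saddle point, and barriers count from the reactant at its lowest located minimum. The Gibbs free energy of activation is the electronic barrier plus the changes in zero-point energy and thermal enthalpy, plus the entropy term, which is minus the temperature times the change in entropy. This reaction's barrier: 55.7 kcal/mol in electronic energy, 50.9 kcal/mol in free energy; the correction is -4.8 kcal/mol. The entropy term alone comes to -2.2 kcal/mol: a single molecule keeps its translation and nearly all its rotation on the way to the saddle point. In the 83 reactions counted for this class the median correction is -5.0 kcal/mol, four in five from -5.7 kcal/mol to -4.2 kcal/mol; here it lies inside that range. Taking 5.0 kcal/mol off the electronic barrier of each of these reactions gave the one in free energy to within 0.8 kcal/mol in at least four cases in five: the margin to keep. Here: 55.7 kcal/mol less 5.0 kcal/mol leaves 50.7 kcal/mol, against 50.9 kcal/mol computed: 0.2 kcal/mol apart, inside the margin.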